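Let us put the step on the board: `FC(F)(F)/[CH:8]=[CH:5]/[CH:7]=[CH2:4].CN(C)C(=O)C[CH:9]=[O:2]>>CN(C)C(=O)C[C@@H:9]1[C@H:8](C(F)(F)F)[CH:5]=[CH:7][CH2:4][O:2]1`. The trifluoromethyl group sits directly on C8, and C4, at the other end of the four-carbon chain, is a plain methylene end. On the partner, C9 carries one hydrogen, the double bond to O2 and a methylene that links it to the dimethylamide group. Two bonds form, C8-C9 and C4-O2, and they close a six-membered ring of O2, C9, C8, C5, C7 and C4. C5-C7 rises to a double bond, while C8-C5, C7-C4 and C9-O2 each drop to a single bond.

As drawn, from left to right, this step is a hetero-Diels-Alder reaction of a diene with a heterodienophile.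

The transition state we look at is the endo one, with a ring of six reacting atoms. How high does it stand above the two molecules? And how far does that height move when we change what we mean by energy?

Let us fix our terms before any number: the level is ωB97M-V/def2-TZVP//B3LYP-D3(BJ)/def2-SVP in the gas phase, the energies are given in electronic energy and a barrier is counted from the separated molecules, unless something else is named. The calculation gives this saddle point a 25.2 kcal/mol barrier in electronic energy above the separated molecules at ωB97M-V/def2-TZVP//B3LYP-D3(BJ)/def2-SVP in the gas phase.

Now we climb the ladder of energies one rung at a time. With zero-point energy in the count, we have a 27.2 kcal/mol barrier in electronic energy with zero-point energy above the separated molecules at ωB97M-V/def2-TZVP//B3LYP-D3(BJ)/def2-SVP in the gas phase. Enthalpy comes next, with a 26.3 kcal/mol barrier in enthalpy above the separated molecules at ωB97M-V/def2-TZVP//B3LYP-D3(BJ)/def2-SVP in the gas phase. Free energy is the next rung, and there the saddle point has a 41.0 kcal/mol barrier in free energy (harmonic, 1 atm) above the separated molecules at ωB97M-V/def2-TZVP//B3LYP-D3(BJ)/def2-SVP in the gas phase. Beside the bare number, the barrier, counted from the separated molecules, rises by 15.8 kcal/mol when free energy (harmonic, 1 atm) takes the place of electronic energy at B3LYP-D3(BJ)/def2-SVP in the gas phase. Treating the low modes after Grimme brings a 42.1 kcal/mol barrier in free energy (low modes after Grimme, 1 atm) above the separated molecules at ωB97M-V/def2-TZVP//B3LYP-D3(BJ)/def2-SVP in the gas phase.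

A standard state is the reference at which each species is counted in a free energy; for dissolved species that reference is a concentration, for a gas a pressure. Back with the harmonic treatment, the new reference brings a 39.1 kcal/mol barrier in free energy (harmonic, 1 M) above the separated molecules at ωB97M-V/def2-TZVP//B3LYP-D3(BJ)/def2-SVP in the gas phase. Low modes after Grimme and the same reference bring a 40.2 kcal/mol barrier in free energy (low modes after Grimme, 1 M) above the separated molecules at ωB97M-V/def2-TZVP//B3LYP-D3(BJ)/def2-SVP in the gas phase.

Where does the step lead? It ends in the ring `CN(C)C(=O)C[C@H]1OCC=C[C@H]1C(F)(F)F`. The step shows a reaction energy of -20.1 kcal/mol in electronic energy between the minima at the two ends of the path at B3LYP-D3(BJ)/def2-SVP in the gas phase. It also shows a reaction energy of -22.4 kcal/mol in electronic energy between the minima at the two ends of the path at ωB97M-V/def2-TZVP//B3LYP-D3(BJ)/def2-SVP in the gas phase.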